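The bonds to be made and broken carry their atom labels in the reaction as drawn: `FC(F)[C:4]#[N+:7][S-:3].C[C:8](C)=[CH:2]c1ncco1>>C[C:8]1(C)[S:3][N:7]=[C:4](C(F)F)[C@H:2]1c1ncco1`. The step drawn here, read from left to right, is a 1,3-dipolar cycloaddition of a nitrile sulfide to an alkene.

C4-C2 and S3-C8 are the two bonds that form. No bond breaks outright in the drawing: C4-N7 drops from a triple to a double bond, and C2-C8 drops from a double to a single bond.

Take the nitrile sulfide `FC(F)[C:4]#[N+:7][S-:3]`. Its chain of three atoms runs from C4 through N7 to S3, with a formal positive charge on N7 and a formal negative charge on S3. C4 carries a difluoromethyl group, a carbon with two fluorines and one hydrogen. S3 stands at the end of the chain, bonded to N7 alone.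

The alkene `C[C:8](C)=[CH:2]c1ncco1` has C8 and C2 as its two double-bonded carbons. C8 carries two methyl groups and no hydrogen. C2 carries one hydrogen and an oxazole ring, joined through the ring carbon that stands between the ring oxygen and the ring nitrogen. The oxazole has five ring atoms, and none of its bonds is among those that change.

The labels fix how the ends pair up: C4 meets C2, the carbon with the oxazole, and S3 meets C8, the carbon with the two methyl groups.

The product `C[C:8]1(C)[S:3][N:7]=[C:4](C(F)F)[C@H:2]1c1ncco1` holds a new five-membered ring made up of C8, S3, N7, C4 and C2, and the formal charges are gone. C8 now bears S3 beside its two methyl groups, C4 keeps the difluoromethyl group and has a double bond to N7, and C2 keeps its hydrogen and the oxazole and is drawn with a defined configuration.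

Geometries from B3LYP-D3(BJ)/def2-SVP; on them electronic energies in the gas phase, barriers from the separated molecules. This step's barrier reads 9.5 kcal/mol at M06-2X/def2-TZVP and 7.6 kcal/mol at ωB97M-V/def2-TZVP, a move by -1.9 kcal/mol. Its class, 453 steps computed alike, has a median of -1.4 kcal/mol for that change, with eight of ten from -2.0 kcal/mol to -0.9 kcal/mol: this step lies inside that span. A next step of this class computed alike: its barrier at M06-2X/def2-TZVP plus the class's median, give or take 0.6 kcal/mol, is what to expect at ωB97M-V/def2-TZVP: it held in eight of ten or more of these steps. This step's own sum, 8.1 kcal/mol, misses its barrier at ωB97M-V/def2-TZVP by 0.5 kcal/mol: within the allowance.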